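`CC(C)(C)[C:4](c1ccc(Br)cc1)=[O+:1][BH3-:8]`

Which groups sit on the reacting atoms? C4 carries a tert-butyl group and a para-bromophenyl ring, and a double bond joins it to O1. O1 is also bound to B8, and B8 carries three hydrogens, H8 among them. The reaction as drawn is `CC(C)(C)[C:4](c1ccc(Br)cc1)=[O+:1][BH3-:8]>>CC(C)(C)[C@@H:4](c1ccc(Br)cc1)[O:1][BH2:8]`.

The step drawn here, read from left to right, is a hydride shift from boron to carbon in the Lewis adduct of a borane and a carbonyl compound.

What is each molecule? The left side, `[BH3-:8][O+:1]=[C:4](c1ccc(Br)cc1)C(C)(C)C`, is a single adduct with a formal positive charge on O1 and a formal negative charge on B8. The right side, `[BH2:8][O:1][C@H:4](c1ccc(Br)cc1)C(C)(C)C`, has no formal charges: O1 stands between C4 and B8, joined to each by a single bond, and B8 carries two hydrogens.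

Which bonds differ between the two sides? H8-C4 is the new bond on the product side, and B8-H8 is gone. C4-O1 drops to a single bond.

What surrounds C4 on the product side? Four different groups are attached there: H8, O1, the tert-butyl group and the para-bromophenyl ring. The product is drawn with one definite configuration at this centre, whereas C4 in the adduct has no stereo mark.

Reaction energies are differences between the reactant and the product, each at its lowest located minimum; electronic energies in the gas phase are used throughout; the geometries come from B3LYP-D3(BJ)/def2-SVP and stay the same at both levels.

This step's reaction energy is -36.9 kcal/mol at B3LYP-D3(BJ)/def2-SVP and -35.9 kcal/mol at B3LYP-D3(BJ)/def2-TZVP: the reaction energy shifts by +1.0 kcal/mol.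

Within the class, over 253 counted steps, the same change of level shifts the reaction energy by +1.1 kcal/mol in the median, by +0.3 kcal/mol to +1.5 kcal/mol in eight of ten; this step, one of those counted, lies inside that span.

For a further step of this class, the estimate of the reaction energy at B3LYP-D3(BJ)/def2-TZVP is the value at B3LYP-D3(BJ)/def2-SVP plus 1.1 kcal/mol, usually to within 0.8 kcal/mol, that span's farthest reach from its median; such a margin covers the move from one level to the other and says nothing of the error left at the second.

Applied to this step, the rule turns -36.9 kcal/mol into -35.8 kcal/mol (plus 1.1 kcal/mol), where B3LYP-D3(BJ)/def2-TZVP gives -35.9 kcal/mol, a gap of 0.1 kcal/mol, inside the margin.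

How often such an estimate holds was counted on some computed cases of the class; for further cases it may hold less often.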